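Two new bonds have to be made in `CC(=O)/[CH:3]=[N+:8](/C)[O-:2].CC/[CH:6]=[CH:1]/C>>CC[C@@H:6]1[O:2][N:8](C)[C@H:3](C(C)=O)[C@H:1]1C`: C3-C1 and O2-C6. And what gets broken? Look at the double bonds: C3-N8 drops to a single bond, and C1-C6 drops to a single bond. The step drawn here, read from left to right, is a 1,3-dipolar cycloaddition of a nitrone to an alkene.

Now read the two partners, as you would at the board. In `CC(=O)/[CH:3]=[N+:8](/C)[O-:2]` you see C3 carrying the acetyl group, N8 carrying a methyl group and the formal positive charge, and O2 carrying the formal negative charge. In `CC/[CH:6]=[CH:1]/C` C1 carries a methyl group and C6 an ethyl group. Walk round the new connections and you reach a ring of five atoms in the product, `CC[C@@H:6]1[O:2][N:8](C)[C@H:3](C(C)=O)[C@H:1]1C`: O2, N8, C3, C1 and C6.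

Where does the calculation stand? The saddle point and the minima on both sides were optimised at B3LYP-D3(BJ)/def2-SVP. The saddle point is endo, with the acetyl carbonyl group s-trans to the C3-N8 double bond, and its reacting atoms form a ring of five atoms. The energies at PBE0-D3(BJ)/def2-SVP and ωB97X-D/def2-TZVP are single points on those geometries.

So what is open? How high is the barrier at each of these levels, and how far apart do the numbers lie? Unless something else is named, an energy here is an electronic energy at B3LYP-D3(BJ)/def2-SVP in the gas phase and a barrier is counted from the separated molecules.

Start with the shifts, and take the levels one at a time. From B3LYP-D3(BJ)/def2-SVP to PBE0-D3(BJ)/def2-SVP//B3LYP-D3(BJ)/def2-SVP the barrier, counted from the separated molecules, moves by 0.9 kcal/mol: the two values count as about the same; both barriers are in electronic energy in the gas phase. And the remaining level? From B3LYP-D3(BJ)/def2-SVP to ωB97X-D/def2-TZVP//B3LYP-D3(BJ)/def2-SVP the barrier, counted from the separated molecules, rises by 6.5 kcal/mol; both barriers are in electronic energy in the gas phase.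

What are the barriers themselves? On the geometries optimised at B3LYP-D3(BJ)/def2-SVP, the saddle point's and those of the minima on both sides, the barrier in electronic energy above the separated molecules in the gas phase comes to 10.2 kcal/mol at B3LYP-D3(BJ)/def2-SVP, 9.3 kcal/mol at PBE0-D3(BJ)/def2-SVP and 16.7 kcal/mol at ωB97X-D/def2-TZVP.

Now you turn to the two ends of the path, and you ask what the reaction energy is. Here the calculation arrives at a reaction energy that comes to -28.8 kcal/mol between the separate, relaxed molecules of the two sides, in electronic energy at B3LYP-D3(BJ)/def2-SVP in the gas phase. Next comes a reaction energy that comes to -36.0 kcal/mol between the separate, relaxed molecules of the two sides, in electronic energy at PBE0-D3(BJ)/def2-SVP//B3LYP-D3(BJ)/def2-SVP in the gas phase. Then you have a reaction energy that comes to -30.9 kcal/mol between the separate, relaxed molecules of the two sides, in electronic energy at ωB97X-D/def2-TZVP//B3LYP-D3(BJ)/def2-SVP in the gas phase.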